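Which bonds have to be broken and made in this step, read from left to right: `COC[C:2]1=[C:8](C)[O:10][C:3](=[O:6])[C:9]1=[O:4]>>COC[C:2]([C:8](C)=[O:10])=[C:9]=[O:4].[C-:3]#[O+:6]`?

As drawn, from left to right, this step is a loss of carbon monoxide from a furan-2,3-dione to an alpha-oxoketene.

Two bonds break, O10-C3 and C3-C9, and no pair of atoms that is unbonded on the left is bonded on the right. The reactant, `COC[C:2]1=[C:8](C)[O:10][C:3](=[O:6])[C:9]1=[O:4]`, is a five-membered ring of four carbons and one oxygen. Around the ring, C2 is double-bonded to C8, C8 is bonded to O10, O10 to C3, C3 to C9, and C9 closes back onto C2. C3 carries O6 and C9 carries O4, each as a carbonyl oxygen. C2 bears the methoxymethyl group and C8 a methyl group. On the right stand two molecules. One is carbon monoxide, `[C-:3]#[O+:6]`, made of C3 and O6: C3-O6, a double bond in the reactant, is a triple bond here, with a negative formal charge on C3 and a positive one on O6. The other is the open-chain `COC[C:2](=[C:9]=[O:4])[C:8](C)=[O:10]`. In it, C9-C2 rises to a double bond, C2-C8 drops to a single bond, and O10-C8 rises to a double bond. C8 is a ketone carbon between C2 and its methyl group, and C9 is the ketene carbon, bonded to C2 and O4.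

One set of geometries, optimised at B3LYP-D3(BJ)/def2-SVP, serves both levels; reaction energies are differences between the separate, relaxed molecules of the two sides; the energies are electronic, in the gas phase.

From B3LYP-D3(BJ)/def2-SVP to B3LYP-D3(BJ)/def2-TZVP this step's reaction energy goes from 22.4 kcal/mol to 14.7 kcal/mol: a shift of -7.7 kcal/mol.

Among the 350 steps counted for this class, the median shift is -6.6 kcal/mol and eight of ten fall between -7.7 kcal/mol and -6.1 kcal/mol; among those counted, this step lies at the lower end of that span.

For a further step in this class, its reaction energy at B3LYP-D3(BJ)/def2-SVP less 6.6 kcal/mol stands for the one at B3LYP-D3(BJ)/def2-TZVP; 1.1 kcal/mol is the margin, that span's farthest reach from its median; the margin is on the shift between the two levels alone, not on how accurate either level is.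

On this step: 22.4 kcal/mol less 6.6 kcal/mol gives 15.8 kcal/mol; the value computed at B3LYP-D3(BJ)/def2-TZVP is 14.7 kcal/mol; the difference, 1.1 kcal/mol, is inside the margin.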